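`COC(=O)[CH:1]=[N+:9]=[N-:8].COC(=O)C[C:6]#[CH:7]>>COC(=O)C[C:6]1=[CH:7][N:8]=[N:9][C@@H:1]1C(=O)OC`

`CC(=O)[CH:1]=[N+:9]=[N-:8].COC(=O)C[C:6]#[CH:7]>>COC(=O)C[C:6]1=[CH:7][N:8]=[N:9][C@H:1]1C(C)=O`

The two reactions drawn here belong to one class: read from left to right, each is a 1,3-dipolar cycloaddition of a diazo compound to an alkyne.

One swap separates the two drawings: the methoxycarbonyl member has a methoxycarbonyl group on C1 of its diazo compound, the acetyl member an acetyl group on that same carbon. Everything else is shared. In each diazo compound C1 also holds one hydrogen and is double-bonded to N9, which bears the formal plus charge, and N9 is joined to the terminal nitrogen N8, which bears the formal minus charge. The partner in both members is one terminal alkyne: C7 carries the alkyne hydrogen, and C6 carries a methylene that leads on to a methyl ester. In both reactions two bonds form, C1-C6 and N8-C7. C1-N9 drops to a single bond, and C6-C7 is a triple bond in the alkyne and a double bond in the product. The changed group sits directly on C1, an atom that gains a bond. Each product is a five-membered ring of C1, C6, C7, N8 and N9, with a double bond between the two nitrogens. In that ring C1 holds its hydrogen and the member's group, C6 keeps the methylene ester arm, and C7 keeps its hydrogen.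

The level B3LYP-D3(BJ)/def2-SVP and the gas phase hold for every barrier here; gaps of 1.0 kcal/mol or less are left uncalled; the two barriers have one kind of zero: the separated molecules; each structure is optimised at B3LYP-D3(BJ)/def2-SVP, and the harmonic frequencies are computed on it at the same level; 298.15 K and 1 atm, ideal gas, are the conditions of the free energies; from two separated molecules a barrier in free energy also counts the free motion that is lost when the two move as one at the saddle point, which the electronic energy leaves out.

The methoxycarbonyl member comes to a barrier of 11.6 kcal/mol in electronic energy, the acetyl member to one of 10.8 kcal/mol; with 0.8 kcal/mol between the two, the barriers are too close to call.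

In free energy the calculation gives 26.8 kcal/mol for the methoxycarbonyl member and 25.2 kcal/mol for the acetyl member, a gap of 1.6 kcal/mol with the acetyl member as the lower.

Between electronic energy and free energy the two barriers move by +15.2 kcal/mol (the methoxycarbonyl member) and +14.4 kcal/mol (the acetyl member); taken as the acetyl member's barrier less the methoxycarbonyl member's, the gap is -0.8 kcal/mol in electronic energy and -1.6 kcal/mol in free energy, a move of 0.8 kcal/mol.

Over 327 counted pairs, made of 313 reactions of this class, barriers move by 12.8 kcal/mol in the median, gaps by 0.6 kcal/mol, each taken without its sign; in eight of ten pairs the gap moves by 1.1 kcal/mol at most; among the 226 pairs with a called gap in electronic energy the order is the same in free energy for 196, the other way round for none and too close to call for 30; this pair is one of those counted.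

With a further pair of the class in view, the estimate of the gap in free energy is the gap in electronic energy, to within 1.1 kcal/mol in eight cases of ten; the barriers themselves move at least twice as far: 12.8 kcal/mol in the median against 0.6 kcal/mol; the 1.1 kcal/mol comes from the spread of the gaps' moves and holds nothing of the error of the harmonic treatment.

This pair's own move of the gap, 0.8 kcal/mol, lies within the 1.1 kcal/mol of eight in ten; too close to call in electronic energy, the pair's order is called in free energy: the acetyl member has the lower barrier.

How often such an estimate holds was counted on some computed cases of the class; for further cases it may hold less often.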